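What do the two molecules of this step turn into, atom by atom?

Start with the groups at the reacting atoms, as they are drawn: `COC(=O)C[C:4]#[N+:9][S-:7].c1cc([C:6]#[CH:1])co1>>COC(=O)C[c:4]1[n:9][s:7][cH:1][c:6]1-c1ccoc1`. The step drawn here, read from left to right, is a 1,3-dipolar cycloaddition of a nitrile sulfide to an alkyne.

On the left stand two molecules. One ends in a methyl ester: the carbonyl carbon of the ester is bonded to a methylene group, and that methylene group is bonded to C4. A triple bond joins C4 to N9, which carries a formal positive charge. N9 is also bonded to S7, which carries a formal negative charge and has no other partner.

The other molecule is a furan, a ring of five members: four carbons and one oxygen. An ethynyl group sits on the ring carbon one atom removed from the ring oxygen. Within that group, C6 is the carbon bonded to the furan ring, and C1 is the terminal carbon, which bears a hydrogen. A triple bond joins C6 and C1.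

On the right stands one molecule. Two bonds form, C4-C6 and S7-C1, and no pair of bonded atoms on the left is separated on the right. C4-N9 and C6-C1 are triple on the left and are ring bonds on the right, where no triple bond remains. The new ring is an isothiazole, with five members. Its atoms run C4, N9, S7, C1, C6. The product carries no formal charges. C6, next to C4, bears the furan ring, and C1, next to S7, bears the hydrogen.

The two levels differ in how the energy is computed, not in the structures: the geometries are those of B3LYP-D3(BJ)/def2-SVP; reaction energies are differences between the separate, relaxed molecules of the two sides; the energies are electronic, in the gas phase. For this step the calculation gives a reaction energy of -84.0 kcal/mol at B3LYP-D3(BJ)/def2-SVP and of -89.5 kcal/mol at ωB97M-V/def2-TZVP; the shift is -5.5 kcal/mol. Within the class, over 396 counted steps, the median shift is -6.5 kcal/mol, with eight of ten between -8.3 kcal/mol and -4.7 kcal/mol; among those counted, this step lies inside that span. With a further step of this class in hand, the reaction energy at ωB97M-V/def2-TZVP is estimated as the one at B3LYP-D3(BJ)/def2-SVP less 6.5 kcal/mol, with a margin of 1.8 kcal/mol (how far that span reaches from its median); the margin tells how well the one level can stand in for the other in this class, not how accurate either is. This step by the rule: -84.0 kcal/mol less 6.5 kcal/mol comes to -90.5 kcal/mol; the calculation at ωB97M-V/def2-TZVP has -89.5 kcal/mol; the difference, 1.0 kcal/mol, is inside the margin.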